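On seeing the structures, the forecaster thought of a shift of one carbon from a carbon to an oxygen. Look at the reactant yourself, `[H]/N=[C:1](/C)[C:6](C)(C)[C:5](N)=[O:7]`. C1 is the imine carbon, and it carries a methyl group. It is bonded to C6, the quaternary carbon with two methyl groups. C6 is bonded in turn to C5, the amide carbon, which bears the amino group and is doubly bonded to O7. Now look at the product, `[H]/N=[C:1](/C)[O:7][C:5](N)=[C:6](C)C`. What has changed? C1-O7 forms and C6-C1 breaks. Alongside these, C6-C5 rises to a double bond and C5-O7 drops to a single bond. The reacting atoms C1, C6, C5 and O7 close a ring of four atoms at the transition state.

How did the reasoning go from there? The forecaster pictured C1 swinging over toward O7 as its old bond stretched. The forecaster reasoned that a four-centre shift should be costly, since the new bond would have to form and the old one break in a cramped arrangement. It thought that the pi bond between C1 and its nitrogen would soften the orbital mismatch somewhat. It reasoned that the two methyl groups on C6 would help the old bond to loosen. The forecaster argued that the amino group on C5 should steady the later part of the path, and that the product would be a reasonable species. Even with these helps the forecaster expected a high barrier.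

And the geometry? The forecaster assumed that the reaction would be close to thermoneutral. It reasoned that the four-membered arrangement would force both partial bonds to be stretched at once, so that both should be long and roughly balanced. From this the forecaster concluded that the transition state would be central.

Now you turn to the calculation, and geometry comes before energy. Where does the breaking bond start? The optimised reactant has C6-C1 at 1.55 Å at the reactant end of the path. At the saddle point you find C6-C1 at 2.14 Å at the transition state. On this breaking bond, the forecast of 2.05 Å for C6-C1 was 0.09 Å too short, which counts as a hit. What about the new bond to oxygen? The same structure has C1-O7 at 1.75 Å. The forecast of 1.95 Å for C1-O7 was 0.20 Å too long. For reference, the finished bond appears as C1-O7 at 1.38 Å at the product end of the path.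

How far along are the bonds in electronic terms? A word on definitions is needed here: by bond order is meant the Wiberg bond order in the IAO basis, by charge the IAO charge, at B3LYP-D3(BJ)/def2-SVP. The computed saddle point shows a bond order of 0.49 for C1-O7 at the transition state and a bond order of 0.36 for C6-C1. The two bonds that only change their order are there too, with a bond order of 1.21 for C6-C5 and a bond order of 1.28 for C5-O7. Expressed as progress, C1-O7 stands at 49% of its change in bond order, and C6-C1 stands at 63% of its change in bond order. You can also ask for a single figure: on average the two forming and breaking bonds stand at 56% of their change in bond order. As to where the saddle point lies on the path, the blind forecast that the transition state would be central holds: this is a central transition state. Concerning the course of the path, the path has a single stage.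

What do the charges do between the two points? On the migrating carbon the calculation finds 0.19 e on C1 at the reactant end of the path and 0.31 e on C1 at the transition state. The carbon it leaves carries -0.03 e on C6 at the reactant end of the path and -0.16 e on C6 at the transition state. The oxygen has -0.49 e on O7 at the reactant end of the path and -0.45 e on O7 at the transition state.

Now the energies, and you need the convention for them: what follows is electronic energy at ωB97M-V/def2-TZVP on geometries from B3LYP-D3(BJ)/def2-SVP in the gas phase wherever nothing else is named, with each barrier counted from the minimum at the reactant end of the path. How do the two ends of the path compare? Between them stands a reaction energy of 23.5 kcal/mol in electronic energy between the minima at the two ends of the path at ωB97M-V/def2-TZVP//B3LYP-D3(BJ)/def2-SVP in the gas phase. At this level, the reaction is further uphill than the nearly thermoneutral one that the forecaster assumed. How high is the climb over the four-membered saddle point? The molecule faces a barrier in electronic energy above the minimum at the reactant end of the path at ωB97M-V/def2-TZVP//B3LYP-D3(BJ)/def2-SVP in the gas phase that comes to 65.4 kcal/mol. For this quantity, the blind forecast of 42.0 kcal/mol for the barrier in electronic energy above the minimum at the reactant end of the path at ωB97M-V/def2-TZVP//B3LYP-D3(BJ)/def2-SVP in the gas phase was 23.4 kcal/mol too low.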